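`CC(=O)[C@@H:8]([O:3][C:1](C)=[O:4])[CH2:7]c1ccccc1`

At the centre of the reactant stands C8, which carries one hydrogen, an acetyl group bonded through its carbonyl carbon, and the ester oxygen O3. Next to it lies C7, a methylene carbon that bears the phenyl group and, as one of its two hydrogens, H7. The reaction as drawn is `CC(=O)[C@@H:8]([O:3][C:1](C)=[O:4])[CH2:7]c1ccccc1>>C[C:1]([OH:4])=[O:3].CC(=O)/[CH:8]=[CH:7]/c1ccccc1`. As drawn, from left to right, this step is an ester pyrolysis (syn elimination of an acid from a carboxylic or carbonic ester).

The reactant `C[C:1](=[O:4])[O:3][C@@H:8]([CH2:7]c1ccccc1)C(C)=O` is one molecule with two carbonyl groups, that of a ketone and that of an acetate ester, and C8 is drawn as a stereocentre. In the ester, C1 carries a methyl group, is doubly bonded to O4 and singly bonded to O3, and O3 links it to C8. The product side has two separate molecules. One is acetic acid, `C[C:1](=[O:3])[OH:4]`, in which O4 bears the former H7 and O3 is the carbonyl oxygen on C1. The other is an unsaturated ketone, `CC(=O)/[CH:8]=[CH:7]/c1ccccc1`, in which C7 and C8 each bear one hydrogen and are joined by a double bond, with the phenyl group on C7 and the acetyl group on C8 drawn trans across it.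

The new bond is H7-O4, and H7 passes to O4 from C7. The bonds that are gone are H7-C7 and C8-O3. C7-C8 rises to a double bond, O3-C1 rises to a double bond, and C1-O4 drops to a single bond. In the transition state, the reacting atoms form a ring of six atoms.

Both levels are run on one set of geometries, from B3LYP-D3(BJ)/def2-SVP; a reaction energy is the difference between the separate, relaxed molecules of the two sides; the energies are electronic, in the gas phase. This step's reaction energy is 6.6 kcal/mol at B3LYP/def2-SVP and 14.4 kcal/mol at B3LYP-D3(BJ)/def2-SVP; the shift is +7.8 kcal/mol. In this class, with 220 steps counted, the median shift is +4.8 kcal/mol and eight of ten fall between +3.9 kcal/mol and +6.5 kcal/mol; among those counted, this step lies over that span. On a further step of the class, its reaction energy at B3LYP/def2-SVP plus 4.8 kcal/mol stands for the one at B3LYP-D3(BJ)/def2-SVP, with a margin of 1.7 kcal/mol (how far the span above reaches from its median); the margin tells how well the one level can stand in for the other in this class, not how accurate either is. On this step: 6.6 kcal/mol plus 4.8 kcal/mol gives 11.4 kcal/mol, against 14.4 kcal/mol at B3LYP-D3(BJ)/def2-SVP, 3.0 kcal/mol away, outside the margin.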